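Let us look at what sits around the ring of five atoms in `CCC(=O)[C:4]1=[C:6](C(F)(F)F)[N:7](C)[C:2](=[O:5])[C:8]1=O`. N7 carries a methyl group, C6 a trifluoromethyl group and C4 a propanoyl group, while C2 and C8 are both carbonyl carbons, with O5 on C2. C2 stands between N7 and C8, and C8 is joined to C4.

We write the whole step on the board as `CCC(=O)[C:4]1=[C:6](C(F)(F)F)[N:7](C)[C:2](=[O:5])[C:8]1=O>>CCC(=O)[C:4](/[C:6](C(F)(F)F)=[N:7]/C)=[C:8]=O.[C-:2]#[O+:5]`.

The step drawn here, read from left to right, is a loss of carbon monoxide from a pyrrole-2,3-dione to an imidoylketene.

Reading the two sides, we see that N7-C2 and C2-C8 break, and C2 leaves with O5. N7-C6 rises to a double bond, C8-C4 rises to a double bond, C2-O5 rises to a triple bond, and C4-C6 drops to a single bond.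

Now for what one would expect from the structures alone. The forecaster reasoned that C2-C8 would be weak since it joined two carbonyl carbons. The forecaster judged that N7-C2 would be a strong amide bond, reluctant to stretch. It thought the trifluoromethyl group on C6 would make N7 less willing to release C2. The forecaster assumed the propanoyl group on C4 would help the developing ketene at C8. C2-C8 should therefore lengthen first, with N7 holding on to C2 until late. The forecaster concluded that cleavages so unequal would make the path run in two stages. The transition state should lie roughly midway. The forecaster reasoned that breaking both bonds would be costly and that the product would give little back.

Now we turn to the calculation. For the energies, barriers are counted from the minimum at the reactant end of the path; unless something else is named they are given in electronic energy, in the gas phase, at B3LYP-D3(BJ)/def2-SVP. By bond order is meant the Wiberg bond order in the IAO basis.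

Both breaking bonds run to C2, so C2 is the atom to watch. 3% into the stretch of the path in which the bonds change, the electronic energy at B3LYP-D3(BJ)/def2-SVP in the gas phase stands at 12.5 kcal/mol above the minimum at the reactant end of the path; N7-C2 is 1.46 Å long (bond order 1.01), C2-C8 is 1.66 Å long (0.82).

Do N7-C2 and C2-C8 go together or one after the other? N7-C2 reaches half of its change at 31% of the stretch of the path in which the bonds change, and C2-C8 reaches half of its change at 45% of that stretch. Turning to the sequence, the blind forecast that C2-C8 would change before N7-C2 along the path has the numbers leaning against it: they put N7-C2 ahead, though not by enough on every measure for a firm call. As for the shape of the path, the forecast that the path would run in two stages does not hold: along the path the bonds change in one stage.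

Where does the transition state lie? The transition state comes at 55% of the stretch of the path in which the bonds change. The blind forecast that the transition state would be central does not hold: judged by how far the bond changes have come at the transition state, 70% on average (under 40% early, over 60% late), the transition state is late; the per cent of the stretch says where it lies on the way, which is another measure.

How high is that pass? The calculation gives a barrier of 41.0 kcal/mol in electronic energy above the minimum at the reactant end of the path at ωB97M-V/def2-TZVP//B3LYP-D3(BJ)/def2-SVP in the gas phase. Beside it stands a barrier of 43.9 kcal/mol in electronic energy above the minimum at the reactant end of the path at B3LYP-D3(BJ)/def2-SVP in the gas phase. The blind forecast of 35.0 kcal/mol for the barrier in electronic energy above the minimum at the reactant end of the path at B3LYP-D3(BJ)/def2-SVP in the gas phase lies 8.9 kcal/mol under the calculated value.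

We go back to C2 and its two bonds, N7-C2 and C2-C8, on the far side of the transition state. 76% into the stretch of the path in which the bonds change, the electronic energy at B3LYP-D3(BJ)/def2-SVP in the gas phase stands at 42.1 kcal/mol above the minimum at the reactant end of the path; N7-C2 is 2.34 Å long (bond order 0.15), C2-C8 is 2.42 Å long (0.13).

At 76% of that stretch the path is not yet at its end: the energy there lies 9.1 kcal/mol above the minimum at the product end of the path. The whole step comes out with a 33.0 kcal/mol reaction energy in electronic energy between the minima at the two ends of the path at B3LYP-D3(BJ)/def2-SVP in the gas phase. On the same geometries the more reliable ωB97M-V/def2-TZVP gives this step a reaction energy of +23.2 kcal/mol.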